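Two groups stand on or beside the reacting atoms in the reaction `CO[C:8]1=[CH:2]C[CH:5]=[CH:7]1.FC[CH:9]=[O:3]>>CO[C:8]1=[CH:7][C@@H:5]2C[C@H:2]1[C@@H:9](CF)[O:3]2`: a methoxy group on C8, which is bonded to the reacting carbon C2, and a fluoromethyl group on the aldehyde carbon C9. The diene lies in a five-membered ring, and its ends, C2 and C5, are both bonded to the ring's methylene carbon. As drawn, from left to right, this step is a hetero-Diels-Alder reaction of a diene with a heterodienophile. As drawn, C2-C9 forms and C5-O3 forms. C2-C8 drops to a single bond, C7-C5 drops to a single bond, and C9-O3 drops to a single bond, while C8-C7 rises to a double bond. The transition state is exo, with the reacting atoms in a ring of six atoms.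

The forecaster reasoned that the ring should hold the diene in the shape needed to react, and that this should lower the barrier. It reasoned that the methoxy group should enrich the diene and that the fluoromethyl group should lower the empty orbital of the carbonyl partner. It expected a carbonyl partner to be poor without a catalyst because its carbon-oxygen pi bond should be strong. The forecaster judged that the barrier should result from this balance. It expected the reaction to release energy since sigma bonds should replace pi bonds. It reasoned that the bicyclic product and the weaker carbon-oxygen sigma bond should give some of that energy back.

The level is ωB97M-V/def2-TZVP//B3LYP-D3(BJ)/def2-SVP in the gas phase, the energies are given in electronic energy and a barrier is counted from the separated molecules, unless something else is named. The calculation gives a barrier of 13.4 kcal/mol at ωB97M-V/def2-TZVP//B3LYP-D3(BJ)/def2-SVP in the gas phase, in electronic energy, above the separated molecules. The blind forecast of 22.0 kcal/mol for the barrier in electronic energy above the separated molecules at ωB97M-V/def2-TZVP//B3LYP-D3(BJ)/def2-SVP in the gas phase was 8.6 kcal/mol too high.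

The same saddle point can be quoted in other kinds of energy. Zero-point energy is the vibrational energy that a molecule keeps even at absolute zero. With that term included, the step has a barrier of 16.5 kcal/mol at ωB97M-V/def2-TZVP//B3LYP-D3(BJ)/def2-SVP in the gas phase, in electronic energy with zero-point energy, above the separated molecules. Enthalpy brings a barrier of 15.3 kcal/mol at ωB97M-V/def2-TZVP//B3LYP-D3(BJ)/def2-SVP in the gas phase, in enthalpy, above the separated molecules. The step next shows a barrier of 30.1 kcal/mol at ωB97M-V/def2-TZVP//B3LYP-D3(BJ)/def2-SVP in the gas phase, in free energy (harmonic, 1 atm), above the separated molecules. Treating the low modes after Grimme gives a barrier of 30.2 kcal/mol at ωB97M-V/def2-TZVP//B3LYP-D3(BJ)/def2-SVP in the gas phase, in free energy (low modes after Grimme, 1 atm), above the separated molecules. Moving the standard state brings a barrier of 28.2 kcal/mol at ωB97M-V/def2-TZVP//B3LYP-D3(BJ)/def2-SVP in the gas phase, in free energy (harmonic, 1 M), above the separated molecules. Both changes at once give a barrier of 28.3 kcal/mol at ωB97M-V/def2-TZVP//B3LYP-D3(BJ)/def2-SVP in the gas phase, in free energy (low modes after Grimme, 1 M), above the separated molecules.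

Now for where the step leads. The step has a -15.9 kcal/mol reaction energy at ωB97M-V/def2-TZVP//B3LYP-D3(BJ)/def2-SVP in the gas phase, in electronic energy, between the separate, relaxed molecules of the two sides. The blind forecast of -14.0 kcal/mol for the reaction energy in electronic energy between the separate, relaxed molecules of the two sides at ωB97M-V/def2-TZVP//B3LYP-D3(BJ)/def2-SVP in the gas phase was 1.9 kcal/mol too high, which counts as a hit. The path has a -6.7 kcal/mol reaction energy at ωB97M-V/def2-TZVP//B3LYP-D3(BJ)/def2-SVP in the gas phase, in electronic energy, between the minima at the two ends of the path. The path also shows a -2.1 kcal/mol reaction energy at B3LYP-D3(BJ)/def2-SVP in the gas phase, in electronic energy, between the minima at the two ends of the path.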